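`O=[C:10]1[C@H:2]2[CH:5]=[C:11](C(F)(F)F)[C@@H:8]([O:1]1)[C:4](c1ccco1)=[CH:3]2>>O=[C:10]=[O:1].FC(F)(F)[c:11]1[cH:5][cH:2][cH:3][c:4](-c2ccco2)[cH:8]1`

`C[C:11]1=[CH:5][C@H:2]2[C:10](=O)[O:1][C@@H:8]1[C:4](c1ccco1)=[CH:3]2>>C[c:11]1[cH:5][cH:2][cH:3][c:4](-c2ccco2)[cH:8]1.O=[C:10]=[O:1]`

The two reactions shown share their class: either one, taken from left to right as drawn, is a retro-Diels-Alder loss of carbon dioxide from the bicyclic adduct of a 2-pyrone and an alkyne.

The trifluoromethyl member and the methyl member start from one bicyclic skeleton: a six-membered carbon ring with two alkene units, bridged across opposite positions by a lactone unit, and with a furan ring on one alkene carbon. In the labels of both, C2 and C8 are the bridgeheads; the carbonyl carbon C10 is bonded to C2, the ring oxygen O1 to C8, and the furan ring stands on C4. The right-hand side of each reaction holds two molecules: carbon dioxide, made of C10 and O1 with the carbonyl oxygen, and a benzene ring built from C2, C3, C4, C8, C11 and C5. Two bonds break in both reactions, C2-C10 and C8-O1, and no new connection between atoms appears. O1-C10 rises to a double bond. In the ring, C2-C5, C2-C3, C11-C8 and C8-C4, drawn single on the left-hand side, gain double-bond character, while C5-C11 and C3-C4, drawn double there, become bonds of the benzene ring. The one group that is changed stands on C11 on both sides: a trifluoromethyl group in the trifluoromethyl member, a methyl group in the methyl member. C11 is next to C8, which carries a breaking bond, and two bonds away from C2; C11 is itself an atom of C5-C11 and C11-C8. On the right-hand side, the group and the furan ring flank C8 on the benzene ring.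

The reaction energies compared are electronic ones, for the gas phase; a difference of 1.0 kcal/mol or less is too close to call; above that, the lower reaction energy is the more negative or less positive one; the four numbers rest on the structures optimised at B3LYP-D3(BJ)/def2-SVP; either member's reaction energy is a difference between the separate, relaxed molecules of the two sides: right-hand side less left-hand side. Taken at B3LYP/def2-SVP, the reaction energy is -52.8 kcal/mol in the trifluoromethyl member's case and -50.3 kcal/mol in the methyl member's: the trifluoromethyl member is lower in reaction energy by 2.5 kcal/mol. At B3LYP-D3(BJ)/def2-SVP the trifluoromethyl member shows a reaction energy of -47.2 kcal/mol, the methyl member one of -44.8 kcal/mol; the two differ by 2.4 kcal/mol, with the trifluoromethyl member the lower. The methyl member's reaction energy less the trifluoromethyl member's equals the energy of an exchange on paper, in which the methyl member's reaction runs forwards and the trifluoromethyl member's backwards. On going from B3LYP/def2-SVP to B3LYP-D3(BJ)/def2-SVP the reaction energy of the trifluoromethyl member shifts by +5.6 kcal/mol, the one of the methyl member by +5.5 kcal/mol: the difference goes from +2.5 kcal/mol to +2.4 kcal/mol, a change of 0.1 kcal/mol. From 245 reactions of this class 326 pairs were formed and counted: the median sizes are 5.8 kcal/mol for the shift of a reaction energy and 0.2 kcal/mol for the change of a difference; in eight pairs out of ten the change stays at 0.4 kcal/mol or less; 248 pairs can be ranked at B3LYP/def2-SVP, and at B3LYP-D3(BJ)/def2-SVP the ranking is unchanged in 236, reversed in none and lost, as too close, in 12; this pair is part of that count. For a pair of the class that was not counted, carry the difference at B3LYP/def2-SVP over unchanged; eight times out of ten the difference at B3LYP-D3(BJ)/def2-SVP lies within 0.4 kcal/mol of that; of the 248 ranked pairs the ranking survives in 236; single reaction energies are shifted at least twice as much, 5.8 kcal/mol against 0.2 kcal/mol in the median; what is measured is the change of level, not the error of either level. Held against that rule, this pair's difference changes by 0.1 kcal/mol, within the rule's 0.4 kcal/mol; and the trifluoromethyl member keeps the lower reaction energy from B3LYP/def2-SVP to B3LYP-D3(BJ)/def2-SVP.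

How often such an estimate holds was counted on some computed cases of the class; for further cases it may hold less often.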